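In `C[Si](C)(C)[N:6]=[N+:8]=[N-:1].Cl[C:7]#[CH:2]>>C[Si](C)(C)[n:6]1[n:8][n:1][cH:2][c:7]1Cl`, a trimethylsilyl group stands on N6, a chlorine on C7 and a hydrogen on C2, while N1, at the other end of the azide, carries no substituent. The step drawn here, read from left to right, is a 1,3-dipolar cycloaddition of an azide to an alkyne. The left side holds two separate molecules. One is trimethylsilyl azide, an open chain of three nitrogens in the order N6, N8, N1, drawn with double bonds along the chain, a formal positive charge on N8 and a formal negative charge on N1. The other is chloroacetylene, whose two carbons, C7 and C2, share a triple bond. The right side holds one molecule, a triazole with a five-membered ring and no formal charges. The new bond N6-C7 joins the silylated end of the azide to the carbon that bears chlorine. The new bond N1-C2 joins the unsubstituted end of the azide to the carbon that bears hydrogen. Two bonds form and none breaks. In the ring, N8 stands between N6 and N1, and C7 and C2 are neighbours; the carbon-carbon triple bond of the left side has no counterpart on the right. The comparison is of electronic energies in the gas phase; both levels are run on one set of geometries, from B3LYP-D3(BJ)/def2-SVP; a reaction energy is the difference between the separate, relaxed molecules of the two sides. This step's reaction energy reads -67.4 kcal/mol at M06-2X/def2-TZVP and -71.4 kcal/mol at ωB97M-V/def2-TZVP; the shift is -4.0 kcal/mol. Over 427 counted steps of this class, shifts run from -4.5 kcal/mol to -3.1 kcal/mol in eight cases of ten, with a median of -3.5 kcal/mol; among those counted, this step lies inside that span. For a further step of this class, the estimate of the reaction energy at ωB97M-V/def2-TZVP is the value at M06-2X/def2-TZVP less 3.5 kcal/mol, with a margin of 1.0 kcal/mol, that span's farthest reach from its median; such a margin covers the move from one level to the other and says nothing of the error left at the second. This step by the rule: -67.4 kcal/mol less 3.5 kcal/mol comes to -70.9 kcal/mol, where ωB97M-V/def2-TZVP gives -71.4 kcal/mol; the difference, 0.5 kcal/mol, is inside the margin.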